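`CC(C)(C)[C:2](=[CH2:1])[CH2:9][O:3][C:4](C(F)(F)F)=[NH:7]`

How high is the barrier for this rearrangement, and how much does the number depend on the level of theory?

Let us begin with the bonds. N7-C1 forms and O3-C9 breaks, one new bond and one lost. Now look at the reactant, `[CH2:1]=[C:2]([CH2:9][O:3][C:4](=[NH:7])C(F)(F)F)C(C)(C)C`. C9 carries O3, O3 is joined to C4, and C4 carries the trifluoromethyl group and a double bond to N7. At the other end of the chain, C2 carries the tert-butyl group and a double bond to C1. Four further bonds respond in the same step. C4-O3 rises to a double bond, and so does C9-C2. N7-C4 drops to a single bond, and so does C2-C1. The result is `[CH2:9]=[C:2]([CH2:1][NH:7][C:4](=[O:3])C(F)(F)F)C(C)(C)C`, in which N7 sits on C1, C4 carries a double bond to O3, and C9 is the new methylene end on C2. At the saddle point the reacting atoms form a ring of six atoms, a chair.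

The saddle point and the minima on both sides were optimised at B3LYP-D3(BJ)/def2-SVP. Every other level here is a single point: the energy is taken on those structures as they stand, with no new optimisation. That leaves three questions. How high is the barrier at the level of the geometries? What does the step release or cost overall? And how far do these numbers differ from level to level?

The level is B3LYP-D3(BJ)/def2-SVP in the gas phase and the energies are given in electronic energy, unless something else is named; a barrier is counted from the reactant at its lowest located minimum. For the barrier, the calculation gives a 31.5 kcal/mol barrier in electronic energy above the reactant at its lowest located minimum at B3LYP-D3(BJ)/def2-SVP in the gas phase. The overall step comes out with a reaction energy in electronic energy between the separate, relaxed molecules of the two sides at B3LYP-D3(BJ)/def2-SVP in the gas phase that comes to -19.5 kcal/mol.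

Now keep the structures and change the level, beginning with B3LYP/6-31G(d). This single point yields a 33.0 kcal/mol barrier in electronic energy above the reactant at its lowest located minimum at B3LYP/6-31G(d)//B3LYP-D3(BJ)/def2-SVP in the gas phase. For the overall step we have a reaction energy in electronic energy between the separate, relaxed molecules of the two sides at B3LYP/6-31G(d)//B3LYP-D3(BJ)/def2-SVP in the gas phase that comes to -17.2 kcal/mol. Read against the level of the geometries, going from B3LYP-D3(BJ)/def2-SVP to B3LYP/6-31G(d)//B3LYP-D3(BJ)/def2-SVP, in electronic energy in the gas phase, raises the barrier, counted from the reactant at its lowest located minimum, by 1.5 kcal/mol.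

On to another single point. Here the saddle point stands at a 37.4 kcal/mol barrier in electronic energy above the reactant at its lowest located minimum at M06-2X/6-311+G(d,p)//B3LYP-D3(BJ)/def2-SVP in the gas phase. The overall step has a reaction energy in electronic energy between the separate, relaxed molecules of the two sides at M06-2X/6-311+G(d,p)//B3LYP-D3(BJ)/def2-SVP in the gas phase that comes to -17.3 kcal/mol. Again the comparison is with the level of the geometries: going from B3LYP-D3(BJ)/def2-SVP to M06-2X/6-311+G(d,p)//B3LYP-D3(BJ)/def2-SVP, in electronic energy in the gas phase, raises the barrier, counted from the reactant at its lowest located minimum, by 5.9 kcal/mol.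

Two single points remain, and they share a functional and carry different basis sets. The first of them comes out at a 38.3 kcal/mol barrier in electronic energy above the reactant at its lowest located minimum at ωB97X-D/def2-SVP//B3LYP-D3(BJ)/def2-SVP in the gas phase. Its overall step has a reaction energy in electronic energy between the separate, relaxed molecules of the two sides at ωB97X-D/def2-SVP//B3LYP-D3(BJ)/def2-SVP in the gas phase that comes to -20.8 kcal/mol. As a shift, going from B3LYP-D3(BJ)/def2-SVP to ωB97X-D/def2-SVP//B3LYP-D3(BJ)/def2-SVP, in electronic energy in the gas phase, raises the barrier, counted from the reactant at its lowest located minimum, by 6.8 kcal/mol. The last single point yields a 36.6 kcal/mol barrier in electronic energy above the reactant at its lowest located minimum at ωB97X-D/def2-TZVP//B3LYP-D3(BJ)/def2-SVP in the gas phase. For the overall step it has a reaction energy in electronic energy between the separate, relaxed molecules of the two sides at ωB97X-D/def2-TZVP//B3LYP-D3(BJ)/def2-SVP in the gas phase that comes to -19.6 kcal/mol. The final shift reads the same way: going from B3LYP-D3(BJ)/def2-SVP to ωB97X-D/def2-TZVP//B3LYP-D3(BJ)/def2-SVP, in electronic energy in the gas phase, raises the barrier, counted from the reactant at its lowest located minimum, by 5.1 kcal/mol.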